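The methyl member: `C/[CH:3]=[CH:8]/[CH:1]=[CH2:4].C=C[CH:5]=[O:7]>>C=C[C@@H:5]1[C@@H:3](C)[CH:8]=[CH:1][CH2:4][O:7]1`

The acetoxy member: `CC(=O)O/[CH:3]=[CH:8]/[CH:1]=[CH2:4].C=C[CH:5]=[O:7]>>C=C[C@@H:5]1[C@@H:3](OC(C)=O)[CH:8]=[CH:1][CH2:4][O:7]1`

Read from left to right, both reactions drawn here are of one class: each is a hetero-Diels-Alder reaction of a diene with a heterodienophile.

Single change between the two drawings: the group on C3. The methyl member has a methyl group there; the acetoxy member has an acetoxy group, tied to C3 through its ester oxygen. Note for later: C3 is itself a reacting atom, so the changed group sits directly on an atom that takes a new bond. The diene is a pentadiene in the methyl member and an acetoxybutadiene in the acetoxy member. In both, the four-carbon chain runs C3, C8, C1, C4, ending in the methylene carbon C4. The partner in both is acrolein: a vinyl group on the aldehyde carbon C5, which is double-bonded to O7. Same bond changes for both reactions: C3-C5 forms and C4-O7 forms. No bond breaks outright as drawn. C3-C8, C1-C4 and C5-O7 each drop to a single bond, and C8-C1 rises to a double bond. Each product is a dihydropyran, a six-membered ring of O7, C5, C3, C8, C1 and C4. It carries the vinyl group on C5 and the methyl or acetoxy group on C3.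

Two barriers that lie 1.0 kcal/mol or less apart count as too close to call; no structure is optimised anew for either level: the geometries are those of B3LYP-D3(BJ)/def2-SVP; a barrier means, for both members, the height above the separated molecules; all barriers here are electronic energies in the gas phase. Each member's transition state is the exo one; the endo paths are not compared here.

The barriers at B3LYP-D3(BJ)/def2-SVP are 22.8 kcal/mol for the methyl member and 21.3 kcal/mol for the acetoxy member; the gap is 1.5 kcal/mol, and the lower barrier is the acetoxy member's.

The methyl member comes to a barrier of 26.4 kcal/mol at B3LYP-D3(BJ)/def2-TZVP, the acetoxy member to one of 25.5 kcal/mol; with 0.9 kcal/mol between the two, the barriers are too close to call.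

The change from B3LYP-D3(BJ)/def2-SVP to B3LYP-D3(BJ)/def2-TZVP moves the methyl member's barrier by +3.6 kcal/mol and the acetoxy member's by +4.2 kcal/mol; the gap between the two, counted as the acetoxy member's barrier less the methyl member's, changes from -1.5 kcal/mol to -0.9 kcal/mol, by 0.6 kcal/mol.

Taking the counted pairs of the class together, 509 pairs of 516 reactions, a gap moves by 0.3 kcal/mol in the median where a barrier moves by 3.8 kcal/mol (sizes alone), and by 0.9 kcal/mol or less in eight pairs of ten; among the 357 pairs with a called gap at B3LYP-D3(BJ)/def2-SVP the order is the same at B3LYP-D3(BJ)/def2-TZVP for 334, the other way round for 1 and too close to call for 22; the count holds this pair too.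

Should a further pair of this class come up, take the gap at B3LYP-D3(BJ)/def2-SVP as the estimate of the gap at B3LYP-D3(BJ)/def2-TZVP, usually to within 0.9 kcal/mol; against a gap's 0.3 kcal/mol, a barrier's own median move is 3.8 kcal/mol: twice as much or more; the 0.9 kcal/mol comes from the spread of the gaps' moves and holds nothing of the error of either level.

This pair's own move of the gap, 0.6 kcal/mol, lies within the 0.9 kcal/mol of eight in ten; the pair's order, called at B3LYP-D3(BJ)/def2-SVP, comes too close to call at B3LYP-D3(BJ)/def2-TZVP.

How often such an estimate holds was counted on some computed cases of the class; for further cases it may hold less often.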